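Start with the groups around the reacting atoms. In `C=C[C:5]#[N+:9][O-:2]` the carbon C5 carries a vinyl group and is triply bonded to N9, which bears a formal positive charge; O2, at the other end, bears the formal negative charge. In `O=C/[CH:8]=[CH:7]/Cl` the double bond C8-C7 has an aldehyde group on C8 and a chlorine atom on C7, the two placed trans across it.

Which bonds must change to reach `C=C[C:5]1=[N:9][O:2][C@H:7](Cl)[C@H:8]1C=O`? C5-C8 forms and O2-C7 forms. C5-N9 drops to a double bond, and C8-C7 drops to a single bond. The product is a ring of five atoms as drawn, with the vinyl group still on C5, the aldehyde group on C8 and the chlorine on C7, next to the ring oxygen.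

What does the saddle point look like? There the reacting atoms form a ring of five atoms, and the calculation labels the aldehyde's carbonyl group s-trans to the reacting double bond C8-C7. The saddle point and the minima on both sides were optimised at B3LYP-D3(BJ)/def2-SVP in the gas phase; each further level is a single point on these structures.

How high is the barrier at the level of the geometries, and what does the step give back? A convention comes before any energy: what follows is electronic energy at B3LYP-D3(BJ)/def2-SVP in the gas phase wherever nothing else is named, with each barrier counted from the separated molecules. The optimisation level yields a barrier of 8.0 kcal/mol in electronic energy above the separated molecules at B3LYP-D3(BJ)/def2-SVP in the gas phase. For the whole step it yields a -40.8 kcal/mol reaction energy in electronic energy between the separate, relaxed molecules of the two sides at B3LYP-D3(BJ)/def2-SVP in the gas phase.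

What does the next level with the same basis set say? Its single points return a barrier of 7.8 kcal/mol in electronic energy above the separated molecules at PBE0-D3(BJ)/def2-SVP//B3LYP-D3(BJ)/def2-SVP in the gas phase. Set against the starting level, in electronic energy in the gas phase, the change from B3LYP-D3(BJ)/def2-SVP to PBE0-D3(BJ)/def2-SVP//B3LYP-D3(BJ)/def2-SVP moves the barrier, counted from the separated molecules, by 0.1 kcal/mol, which counts as about the same. The energy of the step is a -47.2 kcal/mol reaction energy in electronic energy between the separate, relaxed molecules of the two sides at PBE0-D3(BJ)/def2-SVP//B3LYP-D3(BJ)/def2-SVP in the gas phase.

And the third name, still with that basis set? Here the saddle point stands at a barrier of 11.6 kcal/mol in electronic energy above the separated molecules at ωB97X-D/def2-SVP//B3LYP-D3(BJ)/def2-SVP in the gas phase. As for the shift, in electronic energy in the gas phase, the change from B3LYP-D3(BJ)/def2-SVP to ωB97X-D/def2-SVP//B3LYP-D3(BJ)/def2-SVP raises the barrier, counted from the separated molecules, by 3.7 kcal/mol. The two sides are separated by a -47.3 kcal/mol reaction energy in electronic energy between the separate, relaxed molecules of the two sides at ωB97X-D/def2-SVP//B3LYP-D3(BJ)/def2-SVP in the gas phase.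

What remains is the same name with the other basis set. How high is the barrier there, and what is the energy of the step? The single points come to a barrier of 13.1 kcal/mol in electronic energy above the separated molecules at ωB97X-D/6-311+G(d,p)//B3LYP-D3(BJ)/def2-SVP in the gas phase. The step comes out with a -45.0 kcal/mol reaction energy in electronic energy between the separate, relaxed molecules of the two sides at ωB97X-D/6-311+G(d,p)//B3LYP-D3(BJ)/def2-SVP in the gas phase. Against the level of the geometries, in electronic energy in the gas phase, the change from B3LYP-D3(BJ)/def2-SVP to ωB97X-D/6-311+G(d,p)//B3LYP-D3(BJ)/def2-SVP raises the barrier, counted from the separated molecules, by 5.1 kcal/mol.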